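`Fc1c(F)c(F)c([SiH2:7][CH2:6][C:2]#[N:5])c(F)c1F`

Si7 carries two hydrogens and a pentafluorophenyl ring, and its remaining bond goes to the methylene carbon C6. C6 is also joined to C2, the carbon of the cyano group, whose nitrogen is N5. Drawn out, the step is `Fc1c(F)c(F)c([SiH2:7][CH2:6][C:2]#[N:5])c(F)c1F>>Fc1c(F)c(F)c([SiH2:7][N:5]=[C:2]=[CH2:6])c(F)c1F`. The step drawn here, read from left to right, is a 1,3 shift of silicon from carbon to nitrogen in alpha-silyl nitriles. As drawn, Si7-N5 forms, Si7-C6 breaks, C6-C2 rises to a double bond and C2-N5 drops to a double bond.

How hard should that be, judging from the structures alone? The forecaster pictured silicon briefly bound to both carbon and nitrogen. It reasoned that silicon should tolerate this expansion reasonably well. Bending the linear nitrile should still be costly. The forecaster reasoned that the pentafluorophenyl group should make Si7 more electrophilic. The forecaster argued that the cyano group should stabilise carbanion character at C6. The forecaster expected these effects to lower the barrier somewhat relative to an alkyl-substituted silane. For the end point, the forecaster argued that the silicon-nitrogen bond would be stronger than the silicon-carbon bond. The cumulated product was thought to be intrinsically less stable than the nitrile. The forecaster concluded that the product would end up uphill.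

Now for the energies. Unless something else is named, an energy here is an electronic energy at ωB97M-V/def2-TZVP on geometries from B3LYP-D3(BJ)/def2-SVP in the gas phase and a barrier is counted from the reactant at its lowest located minimum. The calculation finds a barrier that comes to 53.0 kcal/mol above the reactant at its lowest located minimum, in electronic energy at ωB97M-V/def2-TZVP//B3LYP-D3(BJ)/def2-SVP in the gas phase. On the height of the climb, the blind forecast of 36.0 kcal/mol for the barrier in electronic energy above the reactant at its lowest located minimum at ωB97M-V/def2-TZVP//B3LYP-D3(BJ)/def2-SVP in the gas phase was 17.0 kcal/mol too low.

Next, the same saddle point in other kinds of energy. Bringing in vibrations at their ground level gives a barrier that comes to 51.5 kcal/mol above the reactant at its lowest located minimum, in electronic energy with zero-point energy at ωB97M-V/def2-TZVP//B3LYP-D3(BJ)/def2-SVP in the gas phase. Thermal terms then bring a barrier that comes to 51.4 kcal/mol above the reactant at its lowest located minimum, in enthalpy at ωB97M-V/def2-TZVP//B3LYP-D3(BJ)/def2-SVP in the gas phase. Entropy comes in with a barrier that comes to 52.1 kcal/mol above the reactant at its lowest located minimum, in free energy (harmonic, 1 atm) at ωB97M-V/def2-TZVP//B3LYP-D3(BJ)/def2-SVP in the gas phase.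

Note for later: the treatment of low modes after Grimme puts each vibration's entropy between that of a harmonic oscillator and that of a free rotor, the softer the vibration the closer to the rotor, while zero-point energy and enthalpy stay harmonic. That treatment gives a barrier that comes to 52.0 kcal/mol above the reactant at its lowest located minimum, in free energy (low modes after Grimme, 1 atm) at ωB97M-V/def2-TZVP//B3LYP-D3(BJ)/def2-SVP in the gas phase. Changing the standard state brings a barrier that comes to 52.0 kcal/mol above the reactant at its lowest located minimum, in free energy (low modes after Grimme, 1 M) at ωB97M-V/def2-TZVP//B3LYP-D3(BJ)/def2-SVP in the gas phase.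

Last question: where does the step lead? The path ends with a reaction energy that comes to 8.4 kcal/mol between the minima at the two ends of the path, in electronic energy at ωB97M-V/def2-TZVP//B3LYP-D3(BJ)/def2-SVP in the gas phase. The geometry method alone gives a reaction energy that comes to 7.5 kcal/mol between the minima at the two ends of the path, in electronic energy at B3LYP-D3(BJ)/def2-SVP in the gas phase. The calculation also has a reaction energy that comes to 9.0 kcal/mol between the reactant and the product, each at its lowest located minimum, in electronic energy at ωB97M-V/def2-TZVP//B3LYP-D3(BJ)/def2-SVP in the gas phase. The blind forecast of 4.0 kcal/mol for the reaction energy in electronic energy between the reactant and the product, each at its lowest located minimum at ωB97M-V/def2-TZVP//B3LYP-D3(BJ)/def2-SVP in the gas phase was 5.0 kcal/mol too low.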